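How far along its path does the saddle point of this step lie, and where does that place the step among others of its class?

The groups at the reacting atoms can be read off the structures as drawn, in `CO[B:8](OC)[CH2:5]/[CH:9]=[CH:4]/C.FC[CH:6]=[O:2]>>CO[B:8](OC)[O:2][C@H:6](CF)[C@@H:4](C)[CH:9]=[CH2:5]`. In the boron reactant, B8 carries two methoxy groups and is bonded to the methylene carbon C5. C5 is bonded to C9, and C9 is joined by a double bond to C4. C9 carries one hydrogen, and C4 carries one hydrogen and a methyl group. The other reactant is fluoroacetaldehyde. Its carbonyl carbon C6 carries one hydrogen and a fluoromethyl group, and its carbonyl oxygen O2 is bonded to C6 alone. The fluorine stands on the carbon next to C6, so it sits on none of the reacting atoms.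

The step drawn here, read from left to right, is an allylboration of an aldehyde.

The account of the step starts at the two ends of the new connections. The aldehyde oxygen O2 meets boron, and the new bond B8-O2 forms. The alkene carbon C4, which carries the methyl group, meets the carbonyl carbon C6, and the new bond C4-C6 forms. The bond C5-B8 breaks, so boron parts from the carbon chain and stays on oxygen. C9-C5 rises to a double bond, C4-C9 drops to a single bond, and O2-C6 drops to a single bond. Two bonds form and one breaks, all in the same step.

The product shows where each group has ended up. B8 now carries three oxygens: O2 and those of the two methoxy groups. C6 carries O2, one hydrogen, the fluoromethyl group and C4. C4 carries one hydrogen, the methyl group, C6 and C9. C9 and C5 make up a vinyl group, with C5 as its terminal methylene. C4 and C6 are both stereocentres in the product as drawn. At the saddle point the reacting atoms C4, C9, C5, B8, O2 and C6 form a ring of six atoms, a chair.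

A bond's progress is the share made of its change in Wiberg bond order from end to end of the path; the energies, electronic, in the gas phase, at B3LYP-D3(BJ)/def2-SVP, count from the complex of the two partners. 9.1 kcal/mol is the barrier, -36.6 kcal/mol the reaction energy. The saddle point in numbers: C4-C6 2.34 Å (bond order 0.27), B8-O2 1.60 Å (bond order 0.62) and C5-B8 1.71 Å (bond order 0.71). At the saddle point the three forming and breaking bonds have come 36% of their way on the mean; its class, 67 steps computed alike, has a median of 38%, with eight of ten from 29% to 45%: this step lies inside that span. Of these steps the half with a reaction energy of -36.4 kcal/mol or under has its saddle points at a median of 34%, the other half at 43%: in this class the bonds have come less far at the saddle points of the more downhill steps; this step is of the more downhill half. Beside two other classes computed alike, from the most downhill on, each with its median reaction energy and the median of how far the bonds have come at its saddle points: this step's class, 67 steps: -36.4 kcal/mol, 38%; a [2+2] cycloaddition of two ketenes to a cyclobutane-1,3-dione, 68 steps: -27.8 kcal/mol, 39%; a [2+2] cycloreversion of a cyclobutanone to a ketene and an alkene, 32 steps: +22.7 kcal/mol, 52%. A next step of this step's class has 9 points to allow for around the class's median: eight of ten or more of its steps keep within that; less far the more downhill that next step is.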